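Look at this step with me as it is drawn: `CC(=O)/[CH:8]=[N+:1](/C)[O-:9].O=C/[CH:7]=[CH:5]/C(F)(F)F>>CC(=O)[C@H:8]1[N:1](C)[O:9][C@@H:7](C=O)[C@@H:5]1C(F)(F)F`. Start on the left, with the molecule that carries the charges. What sits on C8? An acetyl group, a hydrogen and the double bond to N1. N1 holds the positive charge, a methyl group and O9, and O9 holds the negative charge. Now the second molecule. What sits on its two alkene carbons? C7 bears a formyl group and C5 bears a trifluoromethyl group, and each of them keeps one hydrogen.

As drawn, from left to right, this step is a 1,3-dipolar cycloaddition of a nitrone to an alkene.

Which bonds must form? Compare the two sides of the arrow and you find two new bonds, C8-C5 and O9-C7. Follow the atoms round in the drawn product: C8, N1, O9, C7, C5 and back to C8, so a ring of five atoms closes, with N1 bonded to O9. What happens to the two double bonds? C8-N1 drops to a single bond, and C5-C7 drops to a single bond. The acetyl, methyl, formyl and trifluoromethyl groups stay on the atoms that carried them.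

Before we walk the path, you need two conventions. Unless something else is named, an energy here is an electronic energy at B3LYP-D3(BJ)/def2-SVP in the gas phase and a barrier is counted from the complex of the two partners. The bond orders are of Wiberg's kind, in the IAO basis.

Now let us go along the path from the reactant end. The path has a single stage. Where does the transition state lie? 51% of the stretch of the path in which the bonds change lies before the transition state. Now put your eye on C8 and C5, and on O9 and C7: once 51% of the stretch of the path in which the bonds change lies behind, the electronic energy at B3LYP-D3(BJ)/def2-SVP in the gas phase has come to 12.0 kcal/mol above the complex of the two partners; C8-C5 measures 2.04 Å (bond order 0.47), O9-C7 measures 2.16 Å (0.33).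

How high is the barrier? The calculation gives a 12.0 kcal/mol barrier at B3LYP-D3(BJ)/def2-SVP in the gas phase, in electronic energy, above the complex of the two partners. Beside it stands a 15.0 kcal/mol barrier at ωB97M-V/def2-TZVP//B3LYP-D3(BJ)/def2-SVP in the gas phase, in electronic energy, above the complex of the two partners.

And how far have the forming bonds C8-C5 and O9-C7 come at the transition state? At the transition state the two forming bonds stand, on average, at 42% of their change in bond order; under 40% counts as early and over 60% as late, so it is central; the per cent of the stretch measures something else, the place on the way.

Keep your eye on C8-C5 and O9-C7 once more: once 99% of the stretch of the path in which the bonds change lies behind, the electronic energy at B3LYP-D3(BJ)/def2-SVP in the gas phase has come to 8.5 kcal/mol below the complex of the two partners; C8-C5 measures 1.59 Å (bond order 0.91), O9-C7 measures 1.55 Å (0.87). Note that the point at 99% of that stretch is not the path's end: its energy stands 6.4 kcal/mol above the minimum at the product end of the path. The calculation puts the step as a whole at a -14.9 kcal/mol reaction energy at B3LYP-D3(BJ)/def2-SVP in the gas phase, in electronic energy, between the minima at the two ends of the path. For steps of this kind the more reliable ωB97M-V/def2-TZVP puts the reaction energy about 7 kcal/mol lower than B3LYP-D3(BJ)/def2-SVP does, which would make it about -22 kcal/mol for this step.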